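Let us start with the bonds, and you can follow them on the labelled reaction `N[C:6](N)=[C:2](N)C[C:7](O)=[O:4]>>N[C:6]1(N)[O:4][C@:7]2(O)C[C@@:2]21N`. Two new bonds are needed: C7-C2 forms, and C6-O4 forms. Two double bonds pay for them: C6-C2 drops to a single bond, and C7-O4 drops to a single bond. Nothing else in the molecule changes its connections.

Where do these atoms sit? In the reactant `N[C:6](N)=[C:2](N)C[C:7](O)=[O:4]`, C6 carries two amino groups and is doubly bonded to C2, which carries one amino group and a methylene group. That methylene group leads on to C7, the carbon of the carboxylic acid, and O4 is its carbonyl oxygen. So the alkene and the carbonyl group belong to the same chain, and they add across each other. What comes out? The product `N[C:6]1(N)[O:4][C@:7]2(O)C[C@@:2]21N` has two rings that share the C7-C2 bond. At the saddle point the reacting atoms C2, C6, O4 and C7 form a ring of four atoms.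

Now you have the step, and you can ask about its cost. How high is the climb from the reactant to that saddle point? How much does the answer move when the level of theory changes? A convention comes before any number: energies are given in electronic energy at B3LYP-D3(BJ)/def2-SVP in the gas phase, unless something else is named, and a barrier is counted from the minimum at the reactant end of the path. The saddle point and the minima on both sides of it were optimised at B3LYP-D3(BJ)/def2-SVP, and every other level is a single point on those structures.

Take the geometry's own level to begin with. For the climb the calculation gives a barrier of 59.4 kcal/mol in electronic energy above the minimum at the reactant end of the path at B3LYP-D3(BJ)/def2-SVP in the gas phase. And the product end of the path? There the calculation gives a reaction energy of 55.2 kcal/mol in electronic energy between the minima at the two ends of the path at B3LYP-D3(BJ)/def2-SVP in the gas phase.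

Next, keep the functional and the basis set and leave out the dispersion correction. The calculation then gives a barrier of 59.6 kcal/mol in electronic energy above the minimum at the reactant end of the path at B3LYP/def2-SVP//B3LYP-D3(BJ)/def2-SVP in the gas phase, beside a reaction energy of 55.0 kcal/mol in electronic energy between the minima at the two ends of the path at B3LYP/def2-SVP//B3LYP-D3(BJ)/def2-SVP in the gas phase. As for the shift, going from B3LYP-D3(BJ)/def2-SVP to B3LYP/def2-SVP//B3LYP-D3(BJ)/def2-SVP, in electronic energy in the gas phase, moves the barrier, counted from the minimum at the reactant end of the path, by 0.2 kcal/mol, which counts as about the same.

Now change both the functional and the basis set. What do you get for the climb? The calculation gives a barrier of 57.6 kcal/mol in electronic energy above the minimum at the reactant end of the path at M06-2X/def2-TZVP//B3LYP-D3(BJ)/def2-SVP in the gas phase. For the two ends of the path it gives a reaction energy of 49.1 kcal/mol in electronic energy between the minima at the two ends of the path at M06-2X/def2-TZVP//B3LYP-D3(BJ)/def2-SVP in the gas phase. Set against the geometry's own level, going from B3LYP-D3(BJ)/def2-SVP to M06-2X/def2-TZVP//B3LYP-D3(BJ)/def2-SVP, in electronic energy in the gas phase, lowers the barrier, counted from the minimum at the reactant end of the path, by 1.7 kcal/mol.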